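Which bonds does the step `CC[N+:1](=[CH2:6])[O-:4].N#CC[N:8]=[CH2:7]>>CC[N:1]1[CH2:6][CH2:7][N:8](CC#N)[O:4]1` make, which double bonds does it give up, and what sits at the reacting atoms?

The step drawn here, read from left to right, is a 1,3-dipolar cycloaddition of a nitrone to an imine. This way round is one of two ways in which these two partners could add; calculation alone does not settle which way such partners take in an experiment.

C6-C7 and O4-N8 are the two bonds to make. C6-N1 and C7-N8 are drawn double in the reactants, and each drops to a single bond. In the first reactant, C6 is a methylene end, double-bonded to N1. N1 carries the formal positive charge, an ethyl group and O4, and O4 bears the formal negative charge. In the second reactant, C7 is a methylene end, double-bonded to N8, and N8 carries a cyanomethyl group, with its cyano group one carbon away from N8. The product is a neutral ring of five atoms, in the order N1, C6, C7, N8, O4, closed by the bond from O4 back to N1. O4 stands between the two nitrogens N1 and N8, and C6 and C7 are both ring methylene groups. The transition state of this path is endo.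

Every structure stays as optimised in the gas phase; a solvent model changes the energy alone; one level serves throughout, B3LYP-D3(BJ)/def2-SVP, and the energies are electronic; a barrier is counted from the separated molecules. For this step a barrier of 13.7 kcal/mol in the gas phase stands beside one of 16.2 kcal/mol in a conductor-like polarizable continuum model of acetonitrile, and the shift is +2.5 kcal/mol. Among the steps counted for the class, 63 in all, the median of the shifts is +3.7 kcal/mol, and +2.4 kcal/mol to +4.8 kcal/mol is the span of eight in ten; this step does not belong to those counted and lies within that span; most steps with a note of their own were left out of such counts, and so was this one. As for a further step of this class, the estimate of the barrier in the conductor-like model of acetonitrile is the value in the gas phase plus 3.7 kcal/mol, the margin being 1.3 kcal/mol, the span's greatest distance from the median; the margin speaks of the shift alone and leaves open whether the continuum model is right. Worked through for this step, 13.7 kcal/mol plus 3.7 kcal/mol equals 17.4 kcal/mol, while the conductor-like model of acetonitrile gives 16.2 kcal/mol; the gap, 1.2 kcal/mol, lies inside the margin; with nothing added the gap would be 2.5 kcal/mol.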